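Could you take me through this step, and tell me how its reaction energy is corrected between the two kinds of energy that papers quote?

Gladly, and we begin with the drawing: `[CH2:7]=[S+:4][O-:1].C1C[CH:2]=[CH:6]C1>>C1C[C@H:2]2[CH2:7][S:4][O:1][C@H:6]2C1`.

As drawn, from left to right, this step is a 1,3-dipolar cycloaddition of a sulfine (a thiocarbonyl oxide) to an alkene.

Look at what sits at the reacting atoms. In the sulfine, C7 is a methylene end carrying two hydrogens, S4 bears the formal positive charge and O1 the formal negative charge. The other molecule is cyclopentene, whose alkene carbons C2 and C6 each carry one hydrogen and a ring methylene. The product side holds one molecule with two rings that share the C2-C6 bond: the cyclopentane ring and a new five-membered ring running through C2, C7, S4, O1 and C6. Two bonds are new, C7-C2 and O1-C6. No bond is lost outright. C7-S4 drops to a single bond, and C2-C6 drops to a single bond. The formal charges on S4 and O1 are gone, and C2 and C6 are each drawn as a stereocentre.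

In this class two molecules become one; the two reaction energies told here are taken between the separate, relaxed molecules of the two sides, as the product side's energy less the reactant side's; everything here is at B3LYP-D3(BJ)/def2-SVP in the gas phase, the geometries and harmonic frequencies too; free energies are for ideal gases at 298.15 K, each species at 1 atm.

In electronic energy the reaction energy is -48.3 kcal/mol, in free energy -29.7 kcal/mol: this step's correction comes to +18.6 kcal/mol.

The entropy term alone comes to +14.6 kcal/mol: the product is one molecule where two moved and turned freely, and that motion is now vibration; the remaining +4.0 kcal/mol of the correction comes from zero-point energy and thermal enthalpy.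

Across all classes, over 22,021 computed steps in which two molecules become one (none larger than 28 non-hydrogen atoms), around a median of +18.1 kcal/mol, four in five of the corrections lie from +16.1 kcal/mol to +19.7 kcal/mol; where no class is known, add 18.1 kcal/mol to the electronic reaction energy and keep a margin of 2.0 kcal/mol. That count is mostly of cycloadditions, though, and a whole class of any kind can lie outside its margin, often at about 15 kcal/mol.

In this one class 512 steps are counted: median correction +18.6 kcal/mol, four fifths of them between +17.7 kcal/mol and +19.7 kcal/mol; the step told here stands inside that range.

To estimate the reaction energy in free energy of a further step of this class, add 18.6 kcal/mol to its electronic reaction energy and allow 1.1 kcal/mol (how far that range reaches from its median); both margins are on the correction between the two kinds of energy, neither on the level's own error.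

This step by the coarser rule: -30.2 kcal/mol, against -29.7 kcal/mol from the calculation, a gap of 0.5 kcal/mol, inside that rule's margin of 2.0 kcal/mol.

With the class's median, -48.3 kcal/mol plus 18.6 kcal/mol, the estimate for this step, -29.7 kcal/mol, meets the computed value to the tenth; here the class's rule comes nearer. A basis as small as def2-SVP describes oxidised sulfur poorly. On the same geometries the more reliable ωB97M-V/def2-TZVP gives this step an electronic reaction energy of -39.6 kcal/mol.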